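The forecaster thought of the bridge on seeing these structures. Here is the whole step on the board, so that you can look at it the same way: `CNC(=O)[C@H]1C[C@@H:4]2[CH:5]=[CH:1][C@@:6]1(C(=O)OC)[C:7](=O)[O:3]2>>CNC(=O)[C@H]1C[CH:4]=[CH:5][CH:1]=[C:6]1C(=O)OC.O=[C:7]=[O:3]`.

As drawn, from left to right, this step is a retro-Diels-Alder loss of carbon dioxide from the bicyclic adduct of a 2-pyrone and an alkene.

Read the reactant with me. Its carbocycle has six members, with a double bond between C5 and C1. C7 is a carbonyl carbon joined to C6 and to O3, and O3 is joined to C4, so a bridge of two atoms spans the ring. C6 also carries the methyl ester, and its neighbour in the ring carries the amide group. Two bonds break, C6-C7 and C4-O3.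

What would you ask first? The forecaster asked how far each bond would stretch at the transition state. It reasoned that negative charge gathering on C6 would be stabilised by the ester carbonyl as C6-C7 lengthened. It argued that O3 would be a poor leaving partner from C4 unless the carbon-oxygen bond was also on its way. It concluded that C6-C7 would be the longer of the two and that C4-O3 would be somewhat shorter.

And the height of the climb? The forecaster reasoned that two strong bonds must stretch on the way up and that the conjugation of the ester would ease the climb. Where would the top of the path lie? It judged that the bonds would be stretched past their normal lengths while the new diene was unfinished, so the transition state should be central.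

Now turn to the calculation, and take C6-C7 at 1.55 Å at the reactant end of the path as your starting point. The optimised structure has C6-C7 at 1.85 Å at the transition state. The forecast of 2.30 Å for C6-C7 was 0.45 Å too long.

What about the carbon-oxygen bond? For this one, take C4-O3 at 1.45 Å at the reactant end of the path. The calculation then shows C4-O3 at 2.11 Å at the transition state. The forecast of 2.05 Å for C4-O3 was 0.06 Å too short, which counts as a hit.

Length is one measure of a bond, and you want a second one. The charges are IAO charges and the bond orders are of Wiberg's kind, in the IAO basis, at B3LYP-D3(BJ)/def2-SVP. Looking at the two breaking bonds, the bond order of C4-O3 at the transition state, 0.30, is smaller than that of C6-C7, 0.53.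

The rest of the skeleton is changing as well. As drawn, C6-C1 and C5-C4 gain double-bond character, and C1-C5 drops to a single bond. The ring carries a C6-C1 bond order of 1.23 at the transition state, a C5-C4 bond order of 1.37 and a C1-C5 bond order of 1.50. In the departing unit, O3-C7 rises to a double bond as drawn. Its value in the calculation is an O3-C7 bond order of 1.53.

How far has each breaking bond come? C6-C7 has covered 41% of the way to its product bond order, and C4-O3 has covered 66% of the way to its product bond order. Along the path C4-O3 changes before C6-C7, and along the path the bonds change in one stage. The two breaking bonds have made 54% of their change in bond order on average at the transition state. The blind forecast that the transition state would be central holds: this is a central transition state.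

That leaves the energy. How far down does the path end, and how high is the climb? The level is B3LYP-D3(BJ)/def2-TZVP//B3LYP-D3(BJ)/def2-SVP in the gas phase and the energies are given in electronic energy with zero-point energy, unless something else is named; a barrier is counted from the minimum at the reactant end of the path. For the step overall, the calculation gives a reaction energy of -28.1 kcal/mol in electronic energy with zero-point energy between the minima at the two ends of the path at B3LYP-D3(BJ)/def2-TZVP//B3LYP-D3(BJ)/def2-SVP in the gas phase. For the climb itself, you get a 24.6 kcal/mol barrier in electronic energy with zero-point energy above the minimum at the reactant end of the path at B3LYP-D3(BJ)/def2-TZVP//B3LYP-D3(BJ)/def2-SVP in the gas phase. The blind forecast of 28.0 kcal/mol for the barrier in electronic energy with zero-point energy above the minimum at the reactant end of the path at B3LYP-D3(BJ)/def2-TZVP//B3LYP-D3(BJ)/def2-SVP in the gas phase was 3.4 kcal/mol too high. For steps of this kind the more reliable ωB97M-V/def2-TZVP puts the barrier about 9 kcal/mol higher than B3LYP-D3(BJ)/def2-TZVP does. For steps of this kind ωB97M-V/def2-TZVP puts the reaction energy about 8 kcal/mol higher than B3LYP-D3(BJ)/def2-TZVP does, which would make it about -20 kcal/mol with zero-point energy for this step.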